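One drawing, and nothing else yet: `C[SiH:8](C)[O:6]/[C:3](C(F)(F)F)=[CH:2]\[C:4](c1ccco1)=[O:7]>>C[SiH:8](C)[O:7]/[C:4](c1ccco1)=[CH:2]\[C:3](C(F)(F)F)=[O:6]`. The forecaster thought that the silyl group would swing from O6 over to O7 in a cyclic arrangement, and it expected both silicon-oxygen bonds to be partly present at once.

What does the drawing itself fix? The silyl group, with its two methyl groups and one hydrogen, sits on O6. C3 carries the trifluoromethyl group, and C4 carries the furan ring and the carbonyl oxygen O7. What must change? O7-Si8 forms and O6-Si8 breaks, while C4-C2 and C3-O6 each rise to a double bond and O7-C4 and C2-C3 each drop to a single bond.

Which way should the step lean, then? The forecaster reasoned that the furan ring would stabilize the ketone at C4 in the reactant. It reasoned that the carbonyl at C3 would suffer beside the trifluoromethyl group in the product. The forecaster concluded that the product should lie uphill of the reactant, and it concluded that the transition state should be late. What should the two silicon-oxygen distances look like? The forecaster pictured a nearly symmetric silicon with the breaking O6-Si8 slightly longer than the forming O7-Si8. And the barrier? The forecaster judged the move of the silyl group to be easy in itself, and it expected the uphill character and the entropy lost in a tight cycle to add slightly to the climb.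

Each of these questions now needs its number. As drawn, from left to right, this step is a 1,5-shift of a silyl group between the two oxygens of a silyl enol ether of a 1,3-dicarbonyl compound.

Is there a saddle point between the two ends at all? The optimised structure has a single imaginary frequency of 135i cm-1. Which motion does that mode carry? O7-Si8 makes up 53% of the stretching of the two forming and breaking bonds in the imaginary mode, and O6-Si8 makes up 47% of the stretching of the two forming and breaking bonds in the imaginary mode.

The distances to silicon have to be known next, one oxygen at a time. The oxygen that gives up the silyl group comes with an O6-Si8 distance of 1.72 Å at the reactant end of the path and an O6-Si8 distance of 1.92 Å at the transition state. The forecast of 2.02 Å for O6-Si8 came out 0.10 Å too long, which counts as a hit. The oxygen that receives the silyl group comes with an O7-Si8 distance of 1.72 Å at the product end of the path and an O7-Si8 distance of 1.96 Å at the transition state. The forecast of 1.94 Å for O7-Si8 came out 0.02 Å too short, which counts as a hit. Set side by side at the saddle point, O6-Si8 at the transition state, 1.92 Å, is shorter than O7-Si8, 1.96 Å.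

Distances alone leave open how the electrons have been shared out, and that needs a definition before any value can mean something. By bond order is meant the Wiberg bond order in the IAO basis, by charge the IAO charge, at B3LYP-D3(BJ)/def2-SVP.

What happens on the three atoms that trade the bond? The giving oxygen has O6 with a charge of -0.53 e at the reactant end of the path and O6 with a charge of -0.46 e at the transition state. The receiving oxygen has O7 with a charge of -0.45 e at the reactant end of the path and O7 with a charge of -0.46 e at the transition state. Silicon, between them, has Si8 with a charge of 1.16 e at the reactant end of the path and Si8 with a charge of 1.13 e at the transition state.

And the chain that links the two oxygens? Its carbon-carbon part stands at a C4-C2 bond order of 1.25 and a C2-C3 bond order of 1.44. Its carbon-oxygen part stands at a C3-O6 bond order of 1.37 and an O7-C4 bond order of 1.40.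

How far has the saddle point come along the path, then? At silicon the calculation has an O7-Si8 bond order of 0.43 and an O6-Si8 bond order of 0.45. O7-Si8 has covered 61% of the way to its product bond order, and O6-Si8 has covered 36% of the way to its product bond order. On average the two forming and breaking bonds stand at 48% of their change in bond order, and the two bonds have a synchronicity of 0.74 at the transition state. The blind forecast that the transition state would be late does not hold: this is a central transition state.

Only the energies remain, and they need their convention stated. Energies are given in free energy (harmonic, 1 M) at ωB97M-V/def2-TZVP//B3LYP-D3(BJ)/def2-SVP in the gas phase, unless something else is named, and a barrier is counted from the minimum at the reactant end of the path. Where do the two ends of the path lie against each other? Here the calculation has a reaction energy of 0.0 kcal/mol in free energy (harmonic, 1 M) between the minima at the two ends of the path at ωB97M-V/def2-TZVP//B3LYP-D3(BJ)/def2-SVP in the gas phase. How high is the climb between them? It comes out as a barrier of 10.4 kcal/mol in free energy (harmonic, 1 M) above the minimum at the reactant end of the path at ωB97M-V/def2-TZVP//B3LYP-D3(BJ)/def2-SVP in the gas phase. The blind forecast of 22.0 kcal/mol for the barrier in free energy (harmonic, 1 M) above the minimum at the reactant end of the path at ωB97M-V/def2-TZVP//B3LYP-D3(BJ)/def2-SVP in the gas phase came out 11.6 kcal/mol too high.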